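Both reactants are five-membered cyclic sulfones, `COC(=O)[C:9]1=[C:1](C(F)(F)F)[CH2:3][S:5](=O)(=O)[CH2:8]1` and `COC(=O)O[C:9]1=[C:1](C(F)(F)F)[CH2:3][S:5](=O)(=O)[CH2:8]1`, and they differ at one position only. In each ring S5 is bonded to two methylene carbons, C3 and C8, while C9 and C1 are joined by the ring double bond. C1 carries a trifluoromethyl group. The varied group stands on C9: in the methoxycarbonyl member the carbonyl carbon is bonded directly to C9, and in the methoxycarbonyloxy member an oxygen stands between C9 and the carbonyl. C9 is next to C8, one of the two carbons that lose their bond to sulfur. The reaction is the same in both members: C3-S5 and C8-S5 break, and sulfur dioxide leaves. In the same step C3-C1 rises to a double bond, C9-C8 rises to a double bond and C1-C9 drops to a single bond. The varied group ends up on an inner carbon of the new diene.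

The forecaster pictured a transition state with partly diradical-like character at C3 and C8. The forecaster reasoned that a group extending the conjugation of the growing diene would stabilize that transition state. The forecaster expected the ester carbonyl to do this directly. The forecaster reasoned that the oxygen of the methoxycarbonyloxy group would be a pi donor with its lone pair partly tied up by the adjacent carbonyl. It expected weaker conjugative help from that group and, mistakenly, a less favorable push-pull match with the alkene bearing the trifluoromethyl group; in fact only the donor oxygen gives such a match, since the ester is a second acceptor. The forecaster concluded that the methoxycarbonyl member would have the lower barrier, and it guessed a figure for the gap.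

Energies are given in electronic energy at ωB97M-V/def2-TZVP//B3LYP-D3(BJ)/def2-SVP in the gas phase, unless something else is named, and a barrier is counted from the reactant at its lowest located minimum. As for the direction, the blind forecast that the methoxycarbonyl member would have the lower barrier holds: the barrier in electronic energy above the reactant at its lowest located minimum at ωB97M-V/def2-TZVP//B3LYP-D3(BJ)/def2-SVP in the gas phase for the methoxycarbonyloxy member, 36.3 kcal/mol, is higher than that for the methoxycarbonyl member, 33.2 kcal/mol. The blind forecast of 1.5 kcal/mol for the gap by which the methoxycarbonyl member would lie below the other, both barriers taken in electronic energy above the reactant at its lowest located minimum at ωB97M-V/def2-TZVP//B3LYP-D3(BJ)/def2-SVP in the gas phase, came out 1.6 kcal/mol too small, which counts as a hit.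

Stated from one member to the other, the barrier in electronic energy above the reactant at its lowest located minimum at ωB97M-V/def2-TZVP//B3LYP-D3(BJ)/def2-SVP in the gas phase of the methoxycarbonyloxy member lies 3.1 kcal/mol above that of the methoxycarbonyl member. Beside that figure stands a further comparison of the two members: the barrier in electronic energy above the reactant at its lowest located minimum at B3LYP-D3(BJ)/def2-SVP in the gas phase for the methoxycarbonyl member, 19.7 kcal/mol, is lower than that for the methoxycarbonyloxy member, 21.4 kcal/mol.

The transition state of each member comes next. The bond orders are of Wiberg's kind, in the IAO basis and the charges are IAO charges, at B3LYP-D3(BJ)/def2-SVP. The transition state is central in both members. The varied group stands on C9, next to C8. C8-S5 is then the bond to ask about, and C3-S5 with it. Taking these two bonds as a pair, the two members are about the same in the mean share of their change in bond order that the two breaking bonds have made, the charge on C3, the charge on S5 and the synchronicity, all at the transition state. On C8 itself, the charge on C8 at the transition state of the methoxycarbonyl member, -0.31 e, is more positive than that at the transition state of the methoxycarbonyloxy member, -0.37 e.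

The step ends at the open diene and sulfur dioxide: the reaction energy in electronic energy between the separate, relaxed molecules of the two sides at ωB97M-V/def2-TZVP//B3LYP-D3(BJ)/def2-SVP in the gas phase for the methoxycarbonyloxy member, 16.1 kcal/mol, is higher than that for the methoxycarbonyl member, 14.4 kcal/mol.

And the charge on C8 at the transition state: does it go along with the barrier in this pair?

In this pair the lower barrier in electronic energy above the reactant at its lowest located minimum at ωB97M-V/def2-TZVP//B3LYP-D3(BJ)/def2-SVP in the gas phase goes with the less negative charge on C8 at the transition state.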